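`Fc1c(F)c(F)c(/[CH:3]=[CH:8]/[CH:9]=[CH:7]\[CH:5]=[CH2:6])c(F)c1F`

Which bonds among C3, C5, C6, C7, C8 and C9 have to be made and broken in `Fc1c(F)c(F)c(/[CH:3]=[CH:8]/[CH:9]=[CH:7]\[CH:5]=[CH2:6])c(F)c1F>>Fc1c(F)c(F)c([C@H:3]2[CH2:6][CH:5]=[CH:7][CH:9]=[CH:8]2)c(F)c1F`? As drawn, from left to right, this step is a 6 pi electrocyclic ring closure.

Left side of the arrow: the reactant is an open chain of six carbons, running C3, C8, C9, C7, C5, C6, with three double bonds alternating with two single bonds. The double bonds are C3-C8, C7-C9 and C5-C6; the single bonds are C8-C9 and C5-C7. The middle double bond, C7-C9, is drawn cis, with C8 and C5 on the same side of it. C3-C8 is drawn trans, with the aryl group and C9 on opposite sides. One chain end, C3, bears a pentafluorophenyl group and one hydrogen. The other end, C6, is a methylene end with two hydrogens. C8, C9, C7 and C5 each carry one hydrogen. None of the atoms of the fluorinated ring is labelled, and none of its bonds changes.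

One new bond has to be made: C6-C3 forms, joining the two chain ends. Nothing is marked as breaking, and no hydrogen moves between carbons. The five other bonds of the chain change order. C8-C3, C7-C9 and C6-C5 each drop to a single bond, while C5-C7 and C9-C8 each rise to a double bond.

The product is a cyclohexadiene, a six-membered carbocycle closed by the new bond. Its C3 is now a ring carbon bearing the aryl group and one hydrogen, drawn as one configuration, and C6 is a ring methylene.

Barriers from the reactant at its lowest located minimum, in electronic energy, in the gas phase, on geometries optimised at B3LYP-D3(BJ)/def2-SVP.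

Between B3LYP-D3(BJ)/def2-SVP and B3LYP-D3(BJ)/def2-TZVP this step's barrier moves by +0.6 kcal/mol: from 28.6 kcal/mol to 29.2 kcal/mol.

For that change the class's median is +0.6 kcal/mol over 171 steps computed alike; eight of ten lie between +0.1 kcal/mol and +1.0 kcal/mol; this step lies inside that span.

A next step of this class computed alike: its barrier at B3LYP-D3(BJ)/def2-SVP plus the class's median, give or take 0.5 kcal/mol, is what to expect at B3LYP-D3(BJ)/def2-TZVP: it held in eight of ten or more of these steps.

On this step itself 28.6 kcal/mol with the median added gives 29.2 kcal/mol, 0.0 kcal/mol from the 29.2 kcal/mol at B3LYP-D3(BJ)/def2-TZVP: within that allowance.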